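The question is how high the barrier of the step `COC(=O)C[N:5]=[N+:2]=[N-:4].O=C[CH:8]=[CH2:3]>>COC(=O)C[N:5]1[N:2]=[N:4][CH2:3][C@H:8]1C=O` stands, and which number that word stands for at one saddle point.

N5 carries a methylene group that links it to the methyl ester, N2 is the central azide nitrogen and N4 the terminal one. In the alkene, C8 bears the aldehyde group and C3 is a bare methylene end. The step drawn here, read from left to right, is a 1,3-dipolar cycloaddition of an azide to an alkene. The new bonds are N5-C8 and N4-C3, while C8-C3 and N5-N2 each drop to a single bond, so a five-membered ring closes through N5, N2, N4, C3 and C8.

The forecaster reasoned that the aldehyde would lower the empty orbital of the alkene and speed the step. It expected the ester group to help less. The forecaster judged that the step should still be a fairly slow thermal process. For the energy of reaction, the forecaster reasoned that trading two pi bonds for two new sigma bonds should release energy, and that the lost conjugation of the aldehyde would trim the gain a little.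

Here the level is ωB97M-V/def2-TZVP//B3LYP-D3(BJ)/def2-SVP in the gas phase, energies are told in electronic energy and a barrier is measured from the separated molecules, save where something else is named. The calculation arrives at a barrier that comes to 14.8 kcal/mol above the separated molecules, in electronic energy at ωB97M-V/def2-TZVP//B3LYP-D3(BJ)/def2-SVP in the gas phase. Concerning the height of this saddle point, the blind forecast of 20.0 kcal/mol for the barrier in electronic energy above the separated molecules at ωB97M-V/def2-TZVP//B3LYP-D3(BJ)/def2-SVP in the gas phase turned out 5.2 kcal/mol too high.

Electronic energy is only the first kind of energy that can be quoted. Zero-point energy is the vibrational energy that a molecule keeps even at absolute zero. With this term included, the step shows a barrier that comes to 16.2 kcal/mol above the separated molecules, in electronic energy with zero-point energy at ωB97M-V/def2-TZVP//B3LYP-D3(BJ)/def2-SVP in the gas phase. Enthalpy comes next, with a barrier that comes to 15.4 kcal/mol above the separated molecules, in enthalpy at ωB97M-V/def2-TZVP//B3LYP-D3(BJ)/def2-SVP in the gas phase. The free energy then brings a barrier that comes to 29.4 kcal/mol above the separated molecules, in free energy (harmonic, 1 atm) at ωB97M-V/def2-TZVP//B3LYP-D3(BJ)/def2-SVP in the gas phase. The barrier, counted from the separated molecules, rises by 14.6 kcal/mol when free energy (harmonic, 1 atm) takes the place of electronic energy at B3LYP-D3(BJ)/def2-SVP in the gas phase. Handling the low modes separately yields a barrier that comes to 29.8 kcal/mol above the separated molecules, in free energy (low modes after Grimme, 1 atm) at ωB97M-V/def2-TZVP//B3LYP-D3(BJ)/def2-SVP in the gas phase. The standard state is the remaining choice, and here the step has a barrier that comes to 27.6 kcal/mol above the separated molecules, in free energy (harmonic, 1 M) at ωB97M-V/def2-TZVP//B3LYP-D3(BJ)/def2-SVP in the gas phase. The same choice, with the low modes handled separately, yields a barrier that comes to 27.9 kcal/mol above the separated molecules, in free energy (low modes after Grimme, 1 M) at ωB97M-V/def2-TZVP//B3LYP-D3(BJ)/def2-SVP in the gas phase.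

Now the level of theory, on unchanged structures. Keeping the structures of the saddle point and of the minima on both sides as B3LYP-D3(BJ)/def2-SVP gave them, the barrier in electronic energy above the separated molecules in the gas phase is 8.2 kcal/mol at B3LYP-D3(BJ)/def2-SVP, 15.0 kcal/mol at B3LYP/6-31G(d), 13.3 kcal/mol at M06-2X/6-311+G(d,p), 17.2 kcal/mol at ωB97X-D/def2-TZVP and 14.8 kcal/mol at ωB97M-V/def2-TZVP. The first value in that row serves as the reference for three comparisons. For the second value, in electronic energy in the gas phase, the change from B3LYP-D3(BJ)/def2-SVP to B3LYP/6-31G(d)//B3LYP-D3(BJ)/def2-SVP raises the barrier, counted from the separated molecules, by 6.8 kcal/mol. The third value stands on the same reference: in electronic energy in the gas phase, the change from B3LYP-D3(BJ)/def2-SVP to M06-2X/6-311+G(d,p)//B3LYP-D3(BJ)/def2-SVP raises the barrier, counted from the separated molecules, by 5.1 kcal/mol. For the fourth value, in electronic energy in the gas phase, the change from B3LYP-D3(BJ)/def2-SVP to ωB97X-D/def2-TZVP//B3LYP-D3(BJ)/def2-SVP raises the barrier, counted from the separated molecules, by 9.0 kcal/mol.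

The step leads on to the ring. The path ends with a reaction energy of -22.1 kcal/mol between the minima at the two ends of the path, in electronic energy at ωB97M-V/def2-TZVP//B3LYP-D3(BJ)/def2-SVP in the gas phase. The same path shows a reaction energy of -16.8 kcal/mol between the minima at the two ends of the path, in electronic energy at B3LYP-D3(BJ)/def2-SVP in the gas phase. The molecules show a reaction energy of -29.8 kcal/mol between the separate, relaxed molecules of the two sides, in electronic energy at ωB97M-V/def2-TZVP//B3LYP-D3(BJ)/def2-SVP in the gas phase. The blind forecast of -30.0 kcal/mol for the reaction energy in electronic energy between the separate, relaxed molecules of the two sides at ωB97M-V/def2-TZVP//B3LYP-D3(BJ)/def2-SVP in the gas phase turned out 0.2 kcal/mol too low, which counts as a hit.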